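Start with the drawing. In `O=[C:2]=[CH:8]Cl`, C8 carries the chlorine and one hydrogen, and C2 is the central cumulene carbon, doubly bonded to C8 and to its own oxygen. In `C[Si](C)(C)CC[CH:5]=[O:9]`, the carbonyl carbon C5 carries one hydrogen and a chain of two methylene groups ending in a trimethylsilyl group, and O9 is the carbonyl oxygen. Two bonds form, C8-C5 and C2-O9. C8-C2 drops to a single bond, and so does C5-O9. The product `C[Si](C)(C)CC[C@H]1OC(=O)[C@H]1Cl` has a four-membered ring of three carbons and one oxygen.

What should the climb cost? The forecaster reasoned that the chlorine on C8 would make C2 more electrophilic and ease the addition. It expected the silyl chain to be a mildly electron-releasing spectator. The forecaster expected a slow uncatalysed addition, slower than the same partner would manage with an electron-rich alkene.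

The overall energy got its own line of thought. The forecaster reasoned that trading two pi bonds for two sigma bonds should release energy. It thought that the four-membered ring and a loss of cumulene stabilisation would give part of that back, but it was mistaken about the cumulene: a ketene is a high-energy group, and turning it into an ester adds to the driving force. The forecaster concluded that the step should end downhill on balance.

So, how high is the saddle point? Barriers are counted from the separated molecules; unless something else is named they are given in electronic energy, in the gas phase, at ωB97M-V/def2-TZVP//B3LYP-D3(BJ)/def2-SVP. The calculation gives a barrier of 15.9 kcal/mol in electronic energy above the separated molecules at ωB97M-V/def2-TZVP//B3LYP-D3(BJ)/def2-SVP in the gas phase. The blind forecast of 27.0 kcal/mol for the barrier in electronic energy above the separated molecules at ωB97M-V/def2-TZVP//B3LYP-D3(BJ)/def2-SVP in the gas phase was 11.1 kcal/mol too high.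

At the product end, the computed figure is a -39.7 kcal/mol reaction energy in electronic energy between the separate, relaxed molecules of the two sides at ωB97M-V/def2-TZVP//B3LYP-D3(BJ)/def2-SVP in the gas phase. The blind forecast of -24.0 kcal/mol for the reaction energy in electronic energy between the separate, relaxed molecules of the two sides at ωB97M-V/def2-TZVP//B3LYP-D3(BJ)/def2-SVP in the gas phase was 15.7 kcal/mol too high.

Now keep the geometries fixed and change only the method for the energy. The barrier in electronic energy above the separated molecules in the gas phase, always with the saddle point and the minima on both sides as optimised at B3LYP-D3(BJ)/def2-SVP, comes to 11.5 kcal/mol at B3LYP-D3(BJ)/def2-SVP, 17.0 kcal/mol at M06-2X/6-311+G(d,p), 11.2 kcal/mol at PBE0-D3(BJ)/def2-TZVP, 17.6 kcal/mol at ωB97X-D/6-311+G(d,p) and 15.9 kcal/mol at ωB97M-V/def2-TZVP. Next, the shifts, one method at a time. Set against B3LYP-D3(BJ)/def2-SVP, M06-2X/6-311+G(d,p)//B3LYP-D3(BJ)/def2-SVP raises the barrier, counted from the separated molecules, by 5.5 kcal/mol, both in electronic energy in the gas phase. Second, set against B3LYP-D3(BJ)/def2-SVP, ωB97X-D/6-311+G(d,p)//B3LYP-D3(BJ)/def2-SVP raises the barrier, counted from the separated molecules, by 6.1 kcal/mol, both in electronic energy in the gas phase. Third, set against B3LYP-D3(BJ)/def2-SVP, PBE0-D3(BJ)/def2-TZVP//B3LYP-D3(BJ)/def2-SVP moves the barrier, counted from the separated molecules, by 0.3 kcal/mol, which counts as about the same, both in electronic energy in the gas phase.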